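How far can the median of a class stand in for the barrier of one of its members? The question is taken up for a single rearrangement, `C=[CH:8][N@H+:1](CN)[O-:6]>>C=[CH:8][O:6][NH:1]CN`, and it is best approached from the drawings.

The reactant `C=[CH:8][N@H+:1](CN)[O-:6]` carries four substituents on N1: a hydrogen, an aminomethyl group, the oxide oxygen O6 and the vinyl carbon C8. N1 bears a formal positive charge and O6 a formal negative one. In the product `C=[CH:8][O:6][NH:1]CN` both formal charges are gone, and O6 stands between C8 and N1. Two bonds change: C8-O6 forms, and N1-C8 breaks. The bond between N1 and O6 is drawn on both sides of the arrow, so the vinyl group moves from nitrogen to the neighbouring oxygen. At the transition state the reacting atoms N1, O6 and C8 form a ring of three atoms.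

What places this rearrangement in a class, and over which reactions are the numbers of that class counted? The class is defined by the bonds that form and break (C8-O6 forms, and N1-C8 breaks), by one reactant molecule and by the RGD1 data set, computed anew at B3LYP-D3(BJ)/def2-SVP; nothing else is shared by rule. The numbers of the class are counted over the 47 reactions of this class from the RGD1 data set that we have computed anew, each with a path of our own that joins its two ends.

An energy needs its convention, and what follows is electronic energy at ωB97M-V/def2-TZVP on geometries from B3LYP-D3(BJ)/def2-SVP in the gas phase wherever nothing else is named, with each barrier counted from the minimum at the reactant end of the path. The anchor is a median barrier of the class of 27.2 kcal/mol in electronic energy above the minimum at the reactant end of the path. Around it the spread is marked by a 10th-percentile barrier of the class of 18.2 kcal/mol and a 90th-percentile barrier of the class of 35.3 kcal/mol. These are statistics of a distribution, and the median is not this reaction's barrier.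

What does the card say for the present case when this reaction itself is withheld? In that test, the class card's estimate of 26.9 kcal/mol for the barrier in electronic energy above the minimum at the reactant end of the path at ωB97M-V/def2-TZVP//B3LYP-D3(BJ)/def2-SVP in the gas phase, made without this reaction, came out 3.9 kcal/mol too low. The reliability of the procedure across the class is described by a mean absolute error of 8.0 kcal/mol for the card's own estimate of the barrier in electronic energy (the median of the other members), each member left out in turn.

The estimate is not a calculation of this reaction, and its own energies come next. For the migration of the vinyl group the computed path has a 30.8 kcal/mol barrier in electronic energy above the minimum at the reactant end of the path at ωB97M-V/def2-TZVP//B3LYP-D3(BJ)/def2-SVP in the gas phase. Between the two ends of the same path lies a reaction energy of -23.4 kcal/mol in electronic energy between the minima at the two ends of the path at ωB97M-V/def2-TZVP//B3LYP-D3(BJ)/def2-SVP in the gas phase.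

Can the geometry of the saddle point be approached in the same way as its height? The distribution of the forming bond is described by a median C8-O6 length of 1.71 Å at the transition states of the class and a 90th-percentile C8-O6 length of 2.05 Å. For the breaking bond the card offers a 90th-percentile N1-C8 length of 1.99 Å. The optimised saddle point of the present case shows lengths of 1.61 Å for C8-O6 and 1.56 Å for N1-C8 at the transition state. For the forming bond, the class card's estimate of 1.71 Å for C8-O6 at the transition state, made without this reaction, came out 0.10 Å too long. For the breaking bond, the class card's estimate of 1.59 Å for N1-C8 at the transition state, made without this reaction, came out 0.03 Å too long.

Lengths alone leave open how far each of the two bonds has changed and where the saddle point stands along the path. For that purpose, bond orders are Wiberg bond orders in the IAO basis, at B3LYP-D3(BJ)/def2-SVP. On this measure, C8-O6 is further along than N1-C8 at the transition state. As for its place on the path, the transition state is central.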